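`C[Si](C)(C)[C@H:3]1[CH:5]=[C:4](C(F)(F)F)[O:7]1>>C[Si](C)(C)/[CH:3]=[CH:5]/[C:4](C(F)(F)F)=[O:7]`

`COc1ccc([C@@H:3]2[CH:5]=[C:4](C(F)(F)F)[O:7]2)cc1>>COc1ccc(/[CH:3]=[CH:5]/[C:4](C(F)(F)F)=[O:7])cc1`

Read from left to right, both reactions drawn here are of one class: each is a four-electron ring opening of a 2H-oxete.

The single change between the two structures is the group on C3. In the trimethylsilyl member that group is a silicon atom carrying three methyl groups, bonded to C3 through silicon. In the 4-methoxyphenyl member it is a benzene ring, bonded to C3 through one ring carbon, with a methoxy group on the ring carbon para to that attachment. The rest of the two reactants is drawn alike. Each reactant is a four-membered ring of C3, C5, C4 and O7: three carbons and one oxygen. C3 is a saturated ring carbon that also bears one hydrogen. C5 bears one hydrogen and is joined to C4 by the ring's double bond. C4 bears a trifluoromethyl group and is bonded to O7, which closes the ring back to C3. In both reactions O7-C3 breaks, and no bond forms between atoms that were unbonded in the reactant, so the ring opens to a chain. In the same step C4-C5 drops to a single bond, and C5-C3 and O7-C4 each rise to a double bond. The changed group thus stands directly on an atom that loses a bond. Each product is an open-chain enone: O7 is the carbonyl oxygen on C4, which keeps its trifluoromethyl group, and the C5-C3 double bond has the changed group on C3 drawn trans to C4.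

The numbers compared are electronic energies in the gas phase; gaps of 1.0 kcal/mol or less are left uncalled; each structure is the one optimised at B3LYP-D3(BJ)/def2-SVP, whatever the level of its energy; either member's barrier starts from the reactant at its lowest located minimum.

For the trimethylsilyl member the barrier at M06-2X/def2-TZVP is 31.2 kcal/mol, for the 4-methoxyphenyl member it is 18.9 kcal/mol; the 4-methoxyphenyl member's is the lower by 12.3 kcal/mol.

The barriers at ωB97M-V/def2-TZVP are 28.3 kcal/mol for the trimethylsilyl member and 16.8 kcal/mol for the 4-methoxyphenyl member, a gap of 11.5 kcal/mol with the 4-methoxyphenyl member as the lower.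

Between M06-2X/def2-TZVP and ωB97M-V/def2-TZVP the two barriers move by -2.9 kcal/mol (the trimethylsilyl member) and -2.1 kcal/mol (the 4-methoxyphenyl member); with its sign, as the 4-methoxyphenyl member's barrier less the trimethylsilyl member's, the gap reads -12.3 kcal/mol and then -11.5 kcal/mol: a move of 0.8 kcal/mol.

Over 368 counted pairs, made of 264 reactions of this class, the median size of a barrier's move is 2.6 kcal/mol, that of a gap's move 0.2 kcal/mol; 0.4 kcal/mol or less is the move of eight gaps in ten; counted over the 296 pairs whose gap is called at M06-2X/def2-TZVP: the same order at ωB97M-V/def2-TZVP in 288, the other order in none, too close to call in 8; this pair is one of those counted.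

Should a further pair of this class come up, take the gap at M06-2X/def2-TZVP as the estimate of the gap at ωB97M-V/def2-TZVP, usually to within 0.4 kcal/mol; a barrier by itself moves by 2.6 kcal/mol in the median, at least twice as far as a gap (0.2 kcal/mol); what is counted is what the change of level does to a pair's gap, not the error of either level.

This pair's own move of the gap, 0.8 kcal/mol, lies beyond the 0.4 kcal/mol that covers eight cases of ten; the order of the two holds, with the 4-methoxyphenyl member the lower at M06-2X/def2-TZVP as at ωB97M-V/def2-TZVP.

How often such an estimate holds was counted on some computed cases of the class; for further cases it may hold less often.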